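`Cc1ccc[n:9]c1.Clc1ccc([C:7](=[O:3])[O:1][OH:8])cc1`

N9-O8 and H8-O3 have to be made, and O8-H8 and O8-O1 have to be broken, in `Cc1ccc[n:9]c1.Clc1ccc([C:7](=[O:3])[O:1][OH:8])cc1>>Cc1ccc[n+:9]([O-:8])c1.Clc1ccc([C:7]([OH:3])=[O:1])cc1`. The step drawn here, read from left to right, is an oxidation of a pyridine at nitrogen to its N-oxide by a peracid.

The pyridine on the left is a six-membered ring with one nitrogen atom, N9. A methyl group stands on a ring carbon meta to N9, and both ring neighbours of N9 are carbons that carry hydrogen. N9 itself bears no substituent and no formal charge. In the peracid, C7 stands on a benzene ring with a chlorine atom para to it. C7 holds O3 by a double bond and O1 by a single bond, O1 is joined to O8, and O8 carries H8. O8 thus has two neighbours on this side, O1 and H8.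

Two molecules stand on the right. One is the N-oxide of the pyridine, in which O8 has N9 as its sole neighbour. N9 carries a formal positive charge and O8 a formal negative charge, which cancel over the molecule. The other is a benzoic acid with its chlorine atom para to C7. O8 passes from O1 to N9, and H8 passes from O8 to O3. At the carboxyl carbon, C7-O1 rises to a double bond and C7-O3 drops to a single bond. O1, which had two neighbours in the peracid, ends as the carbonyl oxygen, and O3 ends as the hydroxyl oxygen bearing the former H8.

By reaction energy is meant the difference between the separate, relaxed molecules of the two sides; the geometries come from B3LYP-D3(BJ)/def2-SVP and stay the same at both levels; electronic energies in the gas phase are used throughout. From B3LYP-D3(BJ)/def2-SVP to B3LYP-D3(BJ)/def2-TZVP this step's reaction energy goes from -27.1 kcal/mol to -26.2 kcal/mol: the reaction energy shifts by +0.9 kcal/mol. Within the class, over 58 counted steps, the median shift is +0.9 kcal/mol and eight of ten fall between +0.8 kcal/mol and +1.5 kcal/mol; among those counted, this step lies inside that span. Given a further step of the class, its reaction energy at B3LYP-D3(BJ)/def2-SVP plus 0.9 kcal/mol stands for the one at B3LYP-D3(BJ)/def2-TZVP, usually to within 0.6 kcal/mol, that span's farthest reach from its median; that margin is on the change of level alone. Worked on this step, -27.1 kcal/mol plus 0.9 kcal/mol makes -26.2 kcal/mol: the value at B3LYP-D3(BJ)/def2-TZVP, to the tenth.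

How often such an estimate holds was counted on some computed cases of the class; for further cases it may hold less often.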